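`C/[N:6]=[N+:2](\C)[N-:1]c1ccccc1.[CH:5]#[CH:4]`

Two bonds have to be made in this step, N6-C5 and N1-C4, and the drawn structures show no bond that breaks outright. The first partner, `C/[N:6]=[N+:2](\C)[N-:1]c1ccccc1`, is a chain of three nitrogen atoms. N6 carries a methyl group and is doubly bonded to N2. N2 carries the second methyl group and the formal positive charge. N1 carries the phenyl group and the formal negative charge, and it is singly bonded to N2. The second partner, `[CH:5]#[CH:4]`, offers C5 and C4, joined by a triple bond, with one hydrogen on each carbon. N6 has to find C5, and N1 has to find C4.

The drawn product is `C[N:6]1[CH:5]=[CH:4][N:1](c2ccccc2)[N:2]1C`. Its three nitrogen atoms and two carbon atoms form a ring of five atoms, and it carries no formal charges. Each nitrogen keeps its substituent: methyl on N6, methyl on N2, phenyl on N1. Each carbon keeps its hydrogen. As drawn, N6-N2 drops to a single bond, and C5-C4 goes from a triple bond to a double bond. N2-N1 is drawn as a single bond on both sides.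

As drawn, from left to right, this step is a 1,3-dipolar cycloaddition of an azimine to an alkyne.

The drawings leave several matters open. Where along the path does the transition state lie? How high is the barrier? And do N6-C5 and N1-C4 change together or one after the other? Answering these takes two conventions. For the energies, unless something else is named, an energy here is an electronic energy at B3LYP-D3(BJ)/def2-SVP in the gas phase, and a barrier is counted from the complex of the two partners. For the bonds, bond orders are Wiberg bond orders in the IAO basis and charges are IAO charges.

As to the outline of the profile, the path has a single stage. Turning to the saddle point, in the calculation the transition state lies at 42% of the stretch of the path in which the bonds change. Judged by how far the bond changes have come, the transition state is early. The computed climb comes out as a barrier of 15.7 kcal/mol in electronic energy above the complex of the two partners at B3LYP-D3(BJ)/def2-SVP in the gas phase. Beside it stands a barrier of 19.0 kcal/mol in electronic energy above the complex of the two partners at ωB97M-V/def2-TZVP//B3LYP-D3(BJ)/def2-SVP in the gas phase.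

The third question concerns the two new bonds. At the saddle point, N6-C5 and N1-C4 are about equally far along at the transition state. Over the whole stretch, N6-C5 reaches half of its change at 56% of the stretch of the path in which the bonds change, and N1-C4 reaches half of its change at 58% of that stretch.

Along the path, the two atom pairs to watch in the molecule are N6 with C5 and N1 with C4, each with its distance and its bond order. In the calculation, at 49% of the stretch of the path in which the bonds change the electronic energy at B3LYP-D3(BJ)/def2-SVP in the gas phase is 15.1 kcal/mol above the complex of the two partners, with N6-C5 at 2.02 Å (bond order 0.45), N1-C4 at 2.13 Å (0.40). The same two atom pairs are worth reading once again, now near the close of the stretch. At 98% of that stretch the energy is -34.5 kcal/mol, with N6-C5 at 1.46 Å (bond order 1.06), N1-C4 at 1.61 Å (0.94). The point at 98% of that stretch is not the path's end: its energy stands 18.8 kcal/mol above the minimum at the product end of the path. The calculation gives a -53.3 kcal/mol reaction energy in electronic energy between the minima at the two ends of the path at B3LYP-D3(BJ)/def2-SVP in the gas phase.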